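`CC(C)C[C:6]1=[CH:2][C@@H:3](C)[O:5][C:8](=O)[CH2:7]1`

Two bonds have to break, C7-C8 and C3-O5, and both are ring bonds of the starting material. In the same step C7-C6 rises to a double bond, C2-C3 rises to a double bond, O5-C8 rises to a double bond, and C6-C2 drops to a single bond. No new bond appears between atoms that were apart, so one ring opens and one molecule becomes two.

The starting material, `CC(C)CC1=C[C@@H](C)OC(=O)C1`, is a cyclic ester whose ring holds six atoms, five carbons and one oxygen. With its labels it is `CC(C)C[C:6]1=[CH:2][C@@H:3](C)[O:5][C:8](=O)[CH2:7]1`. Going round the ring, C8 is the carbonyl carbon, which carries the carbonyl oxygen and is joined to the ring oxygen O5. O5 is joined to C3, the one stereocentre of the molecule, which bears a methyl group and a hydrogen. C3 is joined to C2, a ring carbon with one hydrogen. C2 is double-bonded to C6, which bears an isobutyl group. C7 is a methylene carbon that links C6 to C8.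

C8 leaves with O5 and the carbonyl oxygen as carbon dioxide, `O=C=O`. The other product is the open-chain diene `C=C(/C=C/C)CC(C)C`, labelled `CC(C)C[C:6](/[CH:2]=[CH:3]/C)=[CH2:7]`, with the four-carbon run C7, C6, C2, C3. C7 is now a methylene end. C6 still bears the isobutyl group, C2 still has its one hydrogen, and C3 keeps its methyl group and its hydrogen. C3 is no longer a stereocentre, and the double bond at C3 is drawn trans.

As drawn, this reaction is a retro-hetero-Diels-Alder loss of carbon dioxide from a 3,6-dihydro-2-pyranone to a diene; a card of that class is counted over 53 such reactions that we have computed ourselves, each with a path that joins its two ends; all of them are computed here along the path that forms the new stereogenic double bond in the (E) form, and start from a 3,6-dihydro-2-pyranone with groups at position 6 and on the double bond. A barrier counts from the minimum at the reactant end of the path; all energies are electronic, at ωB97M-V/def2-TZVP//B3LYP-D3(BJ)/def2-SVP in the gas phase. Eight of ten barriers of the card lie between 36.3 kcal/mol and 50.2 kcal/mol; the median is 40.6 kcal/mol. With each member left out in turn, the median of the others misses its barrier by 4.9 kcal/mol on the mean and comes within two kcal/mol for 21% of them. Left out in its turn, this reaction is given 40.7 kcal/mol. Its calculated barrier is 39.5 kcal/mol. That lies inside the span of the card's middle eight tenths. The estimate missed by 1.2 kcal/mol, too high; that is smaller than the card's mean error of 4.9 kcal/mol. At the saddle point, for C7-C8 the card's middle eight tenths run from 1.69 Å to 1.81 Å, the card's estimate is 1.74 Å, the calculated length 1.73 Å; for C3-O5 the card's middle eight tenths run from 2.20 Å to 2.26 Å, the card's estimate is 2.23 Å, the calculated length 2.25 Å. The saddle point is central, judged by how far the bond changes have come.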